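Which bonds must be made and broken in `C/[C:6](=[CH:2]/[C:4](c1ccccc1Cl)=[O:1])[O:7][CH:9]=O>>C[C:6](/[CH:2]=[C:4](/c1ccccc1Cl)[O:1][CH:9]=O)=[O:7]`, and what sits at each reacting atom as drawn?

O1-C9 forms and O7-C9 breaks.

The step drawn here, read from left to right, is a 1,5-shift of an acyl group between the two oxygens of an enol ester of a 1,3-dicarbonyl compound.

In the reactant `C/[C:6](=[CH:2]/[C:4](=[O:1])c1ccccc1Cl)[O:7][CH:9]=O`, C6 bears a methyl group, O7 and a double bond to C2, and C2 holds one hydrogen. A single bond joins C2 to C4. C4 bears O1 as a ketone oxygen and also an aryl ring, which carries a chlorine ortho to the ring carbon attached to C4. O7 is singly bonded to both C6 and C9. C9 is the carbon of a formyl group: it bears one hydrogen and a doubly bonded oxygen with no label. O7 and C4 stand cis across the double bond between C2 and C6. Neither structure carries a formal charge.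

The formyl group is the part that changes its partner, and the four bonds of the chain between O1 and O7 change with it. O1-C4 drops to a single bond. C4-C2 rises to a double bond. C2-C6 drops to a single bond. C6-O7 rises to a double bond. The bonds from C9 to its hydrogen and to its unlabelled oxygen stay as drawn, as do the methyl group on C6, the aryl ring on C4 and the hydrogen on C2. No atom is gained or lost, so reactant and product are isomers.

New in the product `C[C:6](=[O:7])/[CH:2]=[C:4](\[O:1][CH:9]=O)c1ccccc1Cl` is a ketone at C6, with O7 as its oxygen, and an enol ester oxygen at C4, which is O1 and now bears the formyl group. C6 and O1 stand cis across the double bond between C2 and C4.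

Counted from the reactant at its lowest located minimum; in this class one molecule passes through the saddle point; all at B3LYP-D3(BJ)/def2-SVP, geometries and harmonic frequencies too, as an ideal gas at 298.15 K and 1 atm.

From electronic to Gibbs free energy a barrier adds three changes: zero-point energy, thermal enthalpy, and entropy times minus the temperature.

10.5 kcal/mol in electronic energy, 11.5 kcal/mol in free energy: a correction of +1.0 kcal/mol.

The entropy term alone comes to +1.8 kcal/mol: a single molecule keeps its translation and nearly all its rotation on the way to the saddle point.

Over 213 counted reactions of the class: a median of +0.7 kcal/mol, -0.2 kcal/mol to +1.6 kcal/mol for four in five; here it lies inside that range.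

What to try on a further reaction of the class: add 0.7 kcal/mol, allow a margin of 0.9 kcal/mol; at least four cases in five stayed inside that.

For this reaction the sum is 11.2 kcal/mol, the computed barrier 11.5 kcal/mol: a gap of 0.3 kcal/mol, inside the margin.

How often such an estimate holds was counted on some computed cases of the class; for further cases it may hold less often.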